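`C/[N:6]=[CH:5]/[O:8][CH:2]=O>>C[N:6]([CH:5]=[O:8])[CH:2]=O`

`C[Si](C)(C)C[C:2](=O)[O:8]/[CH:5]=[N:6]/C>>C[Si](C)(C)C[C:2](=O)[N:6](C)[CH:5]=[O:8]`

The two reactions drawn here belong to one class: read from left to right, each is a Mumm rearrangement.

Note to self: start with the common core. In the hydrogen member and the (trimethylsilyl)methyl member alike, the reactant has a methyl group on N6, a double bond from N6 to C5, one hydrogen on C5, a single bond from C5 to O8, and a single bond from O8 to the carbonyl carbon C2. The acyl group with C2 as its carbonyl carbon therefore sits on O8. The same change happens in both reactions: N6-C2 forms and O8-C2 breaks, which leaves the acyl group on N6. C5-O8 rises to a double bond and C5-N6 drops to a single bond.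

The one group that changes is the substituent on C2. In the hydrogen member it is a hydrogen atom, which makes the acyl group a formyl group. In the (trimethylsilyl)methyl member it is a methylene carrying a silicon atom with three methyl groups. Either way, it sits directly on C2, the atom where the new bond forms and the old one breaks. The silicon stands two bonds from C2.

Each product is an imide. N6 bears the methyl group, the formyl group made of C5 and O8, and the acyl group containing C2. The hydrogen member ends with two formyl groups on N6, and the (trimethylsilyl)methyl member with one formyl group and one (trimethylsilyl)acetyl group.

All barriers here come from one level, B3LYP-D3(BJ)/def2-SVP, in the gas phase; both members' barriers are counted from the reactant at its lowest located minimum; a gap is called only where it is larger than 1.0 kcal/mol; no structure is optimised anew for the other kind of energy: geometries and harmonic frequencies are those of B3LYP-D3(BJ)/def2-SVP; for the free energies every molecule counts as an ideal gas at 1 atm and 298.15 K.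

In electronic energy the calculation gives 22.8 kcal/mol for the hydrogen member and 21.5 kcal/mol for the (trimethylsilyl)methyl member: the two lie 1.3 kcal/mol apart, and the (trimethylsilyl)methyl member has the lower barrier.

For the hydrogen member the barrier in free energy is 22.7 kcal/mol, for the (trimethylsilyl)methyl member it is 20.9 kcal/mol: the (trimethylsilyl)methyl member has the lower barrier, by 1.8 kcal/mol.

With the change of the kind of energy the hydrogen member's barrier moves by -0.1 kcal/mol and the (trimethylsilyl)methyl member's by -0.6 kcal/mol; the (trimethylsilyl)methyl member's barrier less the hydrogen member's makes a gap of -1.3 kcal/mol before the change and of -1.8 kcal/mol after, a move of 0.5 kcal/mol.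

With 141 pairs of 117 reactions of this class counted, the median size of a barrier's move is 0.3 kcal/mol, that of a gap's move 0.3 kcal/mol; 0.6 kcal/mol or less is the move of eight gaps in ten; of the 74 pairs whose gap is called in electronic energy, the order in free energy is the same in 69, the reverse in none and too close to call in 5; this pair is one of those counted.

For a further pair of this class, what the gap is in electronic energy serves as the estimate in free energy, and eight of ten stay within 0.6 kcal/mol of that; a barrier by itself moves by 0.3 kcal/mol in the median, no further than a gap (0.3 kcal/mol); none of these numbers says how accurate the harmonic treatment is.

This pair's own move of the gap, 0.5 kcal/mol, lies within the 0.6 kcal/mol that covers eight cases of ten; the (trimethylsilyl)methyl member has the lower barrier in electronic energy and in free energy alike: the order holds.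

How often such an estimate holds was counted on some computed cases of the class; for further cases it may hold less often.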